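Start with what sits on the reacting atoms in the drawing: `C[N+:4](=[CH2:8])[C-:1](C(F)(F)F)[C:2](C(F)(F)F)=[O:6]>>C[N:4]1[CH2:8][O:6][C:2](C(F)(F)F)=[C:1]1C(F)(F)F`. As drawn, from left to right, this step is a ring closure of an acyl azomethine ylide to a 4-oxazoline. On the left, N4 carries a methyl group and the formal positive charge, and it is double-bonded to C8, a methylene carbon with two hydrogens. N4 also has a single bond to C1, which carries the formal negative charge and a trifluoromethyl group. C1 is joined to C2, a carbonyl carbon with a second trifluoromethyl group and a double bond to O6. The two ends of this chain are C8 and O6. The one new bond, C8-O6, forms between them, and it closes a five-membered ring of N4, C8, O6, C2 and C1. The product is a neutral molecule. N4-C8 drops to a single bond. C2-O6 drops to a single bond as well. C1-C2 rises to a double bond, which lies inside the ring and has a trifluoromethyl group at each end. As its zero a barrier has the reactant at its lowest located minimum; the geometries are those optimised in the gas phase, and a solvent model enters by single-point energies on them; barriers are told in electronic energy, at B3LYP-D3(BJ)/def2-SVP. In a conductor-like polarizable continuum model of acetonitrile this step's barrier is 7.2 kcal/mol; in the SMD (solvation model based on density) continuum model of acetonitrile it is 6.7 kcal/mol; that makes a shift of -0.5 kcal/mol. In the class as counted, 43 steps, the same change of model shifts the barrier by -0.5 kcal/mol in the median, and by -0.7 kcal/mol to -0.4 kcal/mol in eight of ten; this step is one of the counted; it lies within that span. For a further step that belongs to this class, take 0.5 kcal/mol off the value in the conductor-like model of acetonitrile, and the result estimates that step's barrier in the SMD model of acetonitrile; the margin that goes with the estimate is 0.2 kcal/mol, the span's greatest distance from the median; such a margin leaves each model's own error aside. For the step at hand, 7.2 kcal/mol less 0.5 kcal/mol gives 6.7 kcal/mol, the very value computed in the SMD model of acetonitrile, to the tenth; the barrier in the conductor-like model of acetonitrile, left as it is, lies 0.5 kcal/mol from the value computed in the SMD model of acetonitrile.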